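What sits on the reacting atoms? The reaction as drawn is `COC(=O)[c:2]1o[cH:7][cH:3][cH:6]1.FC(F)[CH:8]=[O:4]>>COC(=O)[C@@:2]12O[C@@H:7]([CH:3]=[CH:6]1)[O:4][C@@H:8]2C(F)F`. The molecule on the left has a five-membered ring with one oxygen in it. C2 is a ring carbon next to that oxygen, and it carries the ester group. C7 stands on the other side of the ring oxygen and carries a hydrogen and no other group. In the second molecule, C8 is the aldehyde carbon, it carries the difluoromethyl group, and O4 is its carbonyl oxygen.

As drawn, from left to right, this step is a hetero-Diels-Alder reaction of a diene with a heterodienophile.

Which bonds have to change? Two bonds form, C2-C8 and C7-O4. C8-O4 drops to a single bond. C2-C6 and C3-C7 each drop to a single bond, and C6-C3 rises to a double bond. The saddle point in question is exo, with the difluoromethyl group as the reference group, and its reacting atoms form a ring of six atoms.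

What do the two groups do to the climb? The forecaster reasoned that the ester group would deactivate the ring as a diene. The forecaster thought that the difluoromethyl group would make the carbonyl carbon strongly electrophilic. And the energy of the whole step? The forecaster reasoned that breaking up the ring's stabilisation and turning a strong carbonyl double bond into two single bonds would bring a net gain at best. It also thought that the electron-poor ring would make the adduct less favourable still. The forecaster expected the adduct to lie below the separate molecules in energy.

A drawing supplies no energy. How high is the saddle point, and counted from where? What follows is electronic energy at ωB97M-V/def2-TZVP on geometries from B3LYP-D3(BJ)/def2-SVP in the gas phase, with each barrier counted from the separated molecules, wherever nothing else is named. The calculation gives an 18.9 kcal/mol barrier above the separated molecules, in electronic energy at ωB97M-V/def2-TZVP//B3LYP-D3(BJ)/def2-SVP in the gas phase. The blind forecast of 23.0 kcal/mol for the barrier in electronic energy above the separated molecules at ωB97M-V/def2-TZVP//B3LYP-D3(BJ)/def2-SVP in the gas phase proved 4.1 kcal/mol too high.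

Can one figure be trusted to stand for the rest? A sceptic asks what the same structures give under other methods. One set of structures, the saddle point and the minima on both sides as optimised at B3LYP-D3(BJ)/def2-SVP, gives a barrier in electronic energy above the separated molecules in the gas phase of 17.0 kcal/mol at B3LYP-D3(BJ)/def2-SVP, 16.3 kcal/mol at B3LYP-D3(BJ)/6-31G(d), 13.2 kcal/mol at PBE0-D3(BJ)/def2-SVP, 21.2 kcal/mol at ωB97X-D/6-311+G(d,p) and 18.9 kcal/mol at ωB97M-V/def2-TZVP. Each shift can then be taken on its own. To begin with, from B3LYP-D3(BJ)/def2-SVP to B3LYP-D3(BJ)/6-31G(d)//B3LYP-D3(BJ)/def2-SVP the barrier, counted from the separated molecules, moves by 0.7 kcal/mol: the two values count as about the same; both barriers are in electronic energy in the gas phase. Next, from B3LYP-D3(BJ)/def2-SVP to PBE0-D3(BJ)/def2-SVP//B3LYP-D3(BJ)/def2-SVP the barrier, counted from the separated molecules, falls by 3.8 kcal/mol; both barriers are in electronic energy in the gas phase. Finally, from B3LYP-D3(BJ)/def2-SVP to ωB97X-D/6-311+G(d,p)//B3LYP-D3(BJ)/def2-SVP the barrier, counted from the separated molecules, rises by 4.2 kcal/mol; both barriers are in electronic energy in the gas phase.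

Where does the step lead? The path shows a reaction energy that comes to 3.5 kcal/mol between the minima at the two ends of the path, in electronic energy at ωB97M-V/def2-TZVP//B3LYP-D3(BJ)/def2-SVP in the gas phase. It also shows a reaction energy that comes to 10.7 kcal/mol between the minima at the two ends of the path, in electronic energy at B3LYP-D3(BJ)/def2-SVP in the gas phase. The step has a reaction energy that comes to -2.1 kcal/mol between the separate, relaxed molecules of the two sides, in electronic energy at ωB97M-V/def2-TZVP//B3LYP-D3(BJ)/def2-SVP in the gas phase. The blind forecast of -5.0 kcal/mol for the reaction energy in electronic energy between the separate, relaxed molecules of the two sides at ωB97M-V/def2-TZVP//B3LYP-D3(BJ)/def2-SVP in the gas phase proved 2.9 kcal/mol too low.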